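`CC(=O)[N-:7][N+:6](C)=[CH2:2].CS(=O)(=O)/[CH:9]=[CH:8]/C`

I start with the bonds. C2-C8 forms. N7-C9 forms. C2-N6 drops to a single bond, and C8-C9 drops to a single bond. The two molecules are `CC(=O)[N-:7][N+:6](C)=[CH2:2]` and `CS(=O)(=O)/[CH:9]=[CH:8]/C`. C2 is the methylene end of the first molecule. N7 carries the formal negative charge and the acetyl group. C9 carries the methylsulfonyl group, and C8 carries a methyl group. The atoms C2, N6, N7, C9 and C8 end up joined in a closed chain, so the product `CC(=O)[N:7]1[N:6](C)[CH2:2][C@H:8](C)[C@H:9]1S(C)(=O)=O` holds a five-membered ring. The transition state has the endo shape.

Now my question. How high is the barrier? And which number do I mean when I say that word? I fix a convention before I quote anything: unless something else is named, an energy here is an electronic energy at ωB97M-V/def2-TZVP on geometries from B3LYP-D3(BJ)/def2-SVP in the gas phase, and a barrier is counted from the separated molecules.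

In that convention the saddle point stands at a barrier of 10.5 kcal/mol in electronic energy above the separated molecules at ωB97M-V/def2-TZVP//B3LYP-D3(BJ)/def2-SVP in the gas phase. That is the bare starting value.

Next I change the kind of energy, one move at a time. Zero-point energy is the vibrational energy that a molecule keeps even in its lowest quantum state. With it included I get a barrier of 12.1 kcal/mol in electronic energy with zero-point energy above the separated molecules at ωB97M-V/def2-TZVP//B3LYP-D3(BJ)/def2-SVP in the gas phase.

What does enthalpy do? Here going from electronic energy to enthalpy at B3LYP-D3(BJ)/def2-SVP in the gas phase moves the barrier, counted from the separated molecules, by 1.0 kcal/mol, which counts as about the same. The value itself is a barrier of 11.5 kcal/mol in enthalpy above the separated molecules at ωB97M-V/def2-TZVP//B3LYP-D3(BJ)/def2-SVP in the gas phase.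

I take the next move. The same saddle point then stands at a barrier of 26.0 kcal/mol in free energy (harmonic, 1 atm) above the separated molecules at ωB97M-V/def2-TZVP//B3LYP-D3(BJ)/def2-SVP in the gas phase. As for the size of this move, going from electronic energy to free energy (harmonic, 1 atm) at B3LYP-D3(BJ)/def2-SVP in the gas phase raises the barrier, counted from the separated molecules, by 15.5 kcal/mol.

How are the low modes handled? With the other treatment the computed value is a barrier of 26.5 kcal/mol in free energy (low modes after Grimme, 1 atm) above the separated molecules at ωB97M-V/def2-TZVP//B3LYP-D3(BJ)/def2-SVP in the gas phase.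

One choice remains, the standard state. I keep the harmonic treatment for a moment and find a barrier of 24.1 kcal/mol in free energy (harmonic, 1 M) above the separated molecules at ωB97M-V/def2-TZVP//B3LYP-D3(BJ)/def2-SVP in the gas phase. Then I combine both choices, and the same saddle point shows a barrier of 24.6 kcal/mol in free energy (low modes after Grimme, 1 M) above the separated molecules at ωB97M-V/def2-TZVP//B3LYP-D3(BJ)/def2-SVP in the gas phase.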